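A: The forecaster had the drawn structures, the bonds that change, the level and the medium. It had no number of the calculation. The reactant is `CCN[C:3](=O)[O:9][CH3:7]`, and the products are `CCN[CH:3]=O` and `[O:9]=[CH2:7]`.

B: Read the bonds off for me.

A: H7 sits on the methyl carbon C7, which is bonded to O9, which is bonded to the carbonyl carbon C3. C3-H7 forms, C7-H7 breaks and C3-O9 breaks. O9-C7 rises to a double bond. The reacting atoms C3, O9, C7 and H7 form a ring of four atoms at the transition state.

B: How did the forecaster reason toward the barrier?

A: The forecaster judged a ring of that size to be costly. It reasoned that H7 would have to go over like a hydride to a carbon that should be only weakly electrophilic. The forecaster thought that both the nitrogen lone pair and O9 feed electron density into the carbonyl group. It reasoned that the conjugation with O9 would be given up with the bond, and that only the emerging double bond to C7 should help H7 to leave. The forecaster thought of related eliminations from methyl esters as very demanding, and it expected the carbamate to sit above them.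

B: And the geometry?

A: The forecaster expected C3-O9 to be strongly stretched, because C3 should have to free itself from O9 to accept H7. It pictured H7 as a bridge between the two carbons in a tight ring, so C7-H7 should be noticeably elongated but not broken.

B: What look of the transition state did it commit to?

A: The forecaster reasoned that a saddle point with such cleavage and such hydrogen transfer should look like the products. It expected a late transition state.

Bond orders (Wiberg, IAO basis) and IAO charges are ours, at B3LYP-D3(BJ)/def2-SVP on the geometries of the data set of Grambow, Pattanaik and Green, as is any energy named at that level. The saddle point and the energies at ωB97X-D3/def2-TZVP are that set's own: enthalpies in the gas phase, each side as the set optimised it, the molecules of a side together as one complex. The set checked that the motion of the imaginary mode fits the bonds that change, and it reports no path followed down from the saddle point.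

B: Begin with the bond between the heavy atoms.

A: The optimised structures show a C3-O9 distance of 1.35 Å in the reactant and a C3-O9 distance of 1.94 Å at the transition state. On that stretch: the forecast of 1.95 Å for C3-O9 was 0.01 Å too long, which counts as a hit.

B: Now the bond that gives up H7.

A: Here the calculation has a C7-H7 distance of 1.09 Å in the reactant and a C7-H7 distance of 1.30 Å at the transition state. The forecast of 1.45 Å for C7-H7 was 0.15 Å too long, which counts as a hit.

B: Where does H7 stand toward C3?

A: The new bond shows a C3-H7 distance of 1.40 Å, beside a C3-H7 distance of 1.11 Å in the products' complex. Set against the bond that breaks, C3-H7 at the transition state, 1.40 Å, is longer than C7-H7, 1.30 Å.

B: Lengths of different bonds are awkward to set side by side. What do the bond orders say?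

A: At the saddle point there is a C3-O9 bond order of 0.30 at the transition state, and for the bond gaining double-bond character an O9-C7 bond order of 1.22. As shares of the change: C3-O9 has made 71% of its change in bond order, C7-H7 has made 48% of its change in bond order, and C3-H7 has made 37% of its change in bond order.

B: Do the charges on O9 and C7 differ between the two pictures?

A: O9 carries a charge of -0.36 e on O9 in the reactant and a charge of -0.59 e on O9 at the transition state. C7 carries a charge of -0.18 e on C7 in the reactant and a charge of 0.02 e on C7 at the transition state.

B: How high is the saddle point?

A: The computed reaction has a reaction energy of 24.4 kcal/mol. For the way back there is a 66.0 kcal/mol reverse barrier above the products' complex. In the forward direction the calculation finds a barrier of 90.4 kcal/mol above the reactant. Against this number, the blind forecast of 87.0 kcal/mol for the barrier was 3.4 kcal/mol too low.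

B: That leaves the look of the transition state as a whole.

A: Over the bonds, the three forming and breaking bonds have made 52% of their change in bond order on average at the transition state, with a synchronicity of 0.82 at the transition state. As for its position, the blind forecast that the transition state would be late does not hold: this is a central transition state.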